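The azide `C[Si](C)(C)[N:5]=[N+:3]=[N-:1]` carries a trimethylsilyl group on N5, while N1 is the free end of the three-nitrogen chain and N3 sits between them. The alkene `C/[CH:7]=[CH:6]/C#N` bears a cyano group on C6 and a methyl group on C7, on opposite sides of the double bond.

Which bonds must change? N5-C7 forms and N1-C6 forms, and a ring of five atoms closes. C7-C6 drops to a single bond, and so does N5-N3. The product is `C[C@@H]1[C@@H](C#N)N=NN1[Si](C)(C)C`.

How high would the climb be, judged from the structures alone? The forecaster reasoned that the cyano group makes the alkene a better acceptor. It reasoned that the silyl group pushes electrons toward nitrogen and should help the azide as a donor. The methyl group on C7 was expected to hamper the approach and to weaken the electron demand of the alkene. The azide would also have to bend out of its linear shape. For the reaction energy, the forecaster argued that turning two pi bonds into two sigma bonds should release energy. It expected the gain to be reduced by the loss of conjugation between the alkene and the cyano group.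

An energy needs a convention: what follows is electronic energy at ωB97M-V/def2-TZVP on geometries from B3LYP-D3(BJ)/def2-SVP in the gas phase wherever nothing else is named, with each barrier counted from the separated molecules.

For the saddle point the calculation finds a barrier in electronic energy above the separated molecules at ωB97M-V/def2-TZVP//B3LYP-D3(BJ)/def2-SVP in the gas phase that comes to 21.3 kcal/mol. The blind forecast of 20.0 kcal/mol for the barrier in electronic energy above the separated molecules at ωB97M-V/def2-TZVP//B3LYP-D3(BJ)/def2-SVP in the gas phase was 1.3 kcal/mol too low, which counts as a hit.

What lies on the other side of the step? The triazoline comes with a reaction energy in electronic energy between the separate, relaxed molecules of the two sides at ωB97M-V/def2-TZVP//B3LYP-D3(BJ)/def2-SVP in the gas phase that comes to -19.3 kcal/mol. On that quantity, the blind forecast of -22.0 kcal/mol for the reaction energy in electronic energy between the separate, relaxed molecules of the two sides at ωB97M-V/def2-TZVP//B3LYP-D3(BJ)/def2-SVP in the gas phase was 2.7 kcal/mol too low.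

From where else can the count start? Taking the complex of the two partners as zero yields a barrier in electronic energy above the complex of the two partners at ωB97M-V/def2-TZVP//B3LYP-D3(BJ)/def2-SVP in the gas phase that comes to 24.6 kcal/mol. At the level of the geometries themselves, counted from the complex of the two partners the barrier in electronic energy at B3LYP-D3(BJ)/def2-SVP in the gas phase is 4.7 kcal/mol higher than counted from the separated molecules. One caution: in a basis of this size each partner borrows the other's basis functions once the two are close, which lowers the complex and the transition state by a few kcal/mol against the separated molecules (basis-set superposition).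

What do other levels make of the same geometries? Side by side, keeping the structures of the saddle point and of the minima on both sides as B3LYP-D3(BJ)/def2-SVP gave them, the barrier in electronic energy above the separated molecules in the gas phase is 16.2 kcal/mol at B3LYP-D3(BJ)/def2-SVP, 20.5 kcal/mol at B3LYP-D3(BJ)/def2-TZVP, 19.3 kcal/mol at ωB97X-D/def2-SVP, 23.7 kcal/mol at ωB97X-D/def2-TZVP and 21.3 kcal/mol at ωB97M-V/def2-TZVP. As for the shifts, set against B3LYP-D3(BJ)/def2-SVP, B3LYP-D3(BJ)/def2-TZVP//B3LYP-D3(BJ)/def2-SVP raises the barrier, counted from the separated molecules, by 4.3 kcal/mol, both in electronic energy in the gas phase. With the other functional in the same basis, set against B3LYP-D3(BJ)/def2-SVP, ωB97X-D/def2-SVP//B3LYP-D3(BJ)/def2-SVP raises the barrier, counted from the separated molecules, by 3.2 kcal/mol, both in electronic energy in the gas phase. Finally, set against B3LYP-D3(BJ)/def2-SVP, ωB97X-D/def2-TZVP//B3LYP-D3(BJ)/def2-SVP raises the barrier, counted from the separated molecules, by 7.6 kcal/mol, both in electronic energy in the gas phase.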